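Read from the drawing, the molecule `C[C:7]#[N+:3][N-:1]c1ccccc1` carries a methyl group on C7 and a phenyl ring on N1, and it is common to both reactions of this case. In the methyl member its partner is `[CH2:6]=[CH:5]C`, with a methyl group on C5 and a methylene end at C6; the reaction as drawn is `C[C:7]#[N+:3][N-:1]c1ccccc1.C[CH:5]=[CH2:6]>>C[C:7]1=[N:3][N:1](c2ccccc2)[CH2:6][C@H:5]1C`. In the acetoxy member the partner is `[CH2:6]=[CH:5]OC(C)=O`, where an acetoxy group is joined to C5 through its oxygen, and the reaction is `C[C:7]#[N+:3][N-:1]c1ccccc1.CC(=O)O[CH:5]=[CH2:6]>>CC(=O)O[C@H:5]1[C:7](C)=[N:3][N:1](c2ccccc2)[CH2:6]1`. C7-C5 forms and N1-C6 forms. The product holds a ring of five atoms, with N3 between C7 and N1. The one change thus sits directly on C5, an atom that gains a bond.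

The forecaster reasoned that C7 would be the electrophilic end of the dipole and C5 the less nucleophilic end of each alkene. From the structures one would expect both groups to be mismatched in this orientation, though unequally. The forecaster thought the methyl group would be a weak donor that leaves the alkene close to unbiased. It reasoned that the acetoxy group would withdraw through its oxygen at C5 and that attaching C7 there would cost more. The forecaster argued that the ester carbonyl would drain the oxygen lone pair and leave the alkene only mildly activated. The forecaster concluded that the methyl member would have the lower barrier and guessed the size of the gap.

Unless something else is named, barriers are counted from the separated molecules and given in electronic energy, in the gas phase, at ωB97M-V/def2-TZVP//B3LYP-D3(BJ)/def2-SVP. The blind forecast that the methyl member would have the lower barrier does not hold: the barrier in electronic energy above the separated molecules at ωB97M-V/def2-TZVP//B3LYP-D3(BJ)/def2-SVP in the gas phase for the methyl member, 6.8 kcal/mol, is higher than that for the acetoxy member, 5.4 kcal/mol. Concerning the size of the gap, the blind forecast of 1.5 kcal/mol for the gap by which the methyl member would lie below the other, both barriers taken in electronic energy above the separated molecules at ωB97M-V/def2-TZVP//B3LYP-D3(BJ)/def2-SVP in the gas phase, came out 2.9 kcal/mol too large. For the one change at C5, the barrier in electronic energy above the separated molecules at ωB97M-V/def2-TZVP//B3LYP-D3(BJ)/def2-SVP in the gas phase of the acetoxy member lies 1.4 kcal/mol below that of the methyl member.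

The two saddle points can now be read bond by bond. The bond orders are of Wiberg's kind, in the IAO basis, at B3LYP-D3(BJ)/def2-SVP. How far apart are C7 and C5, the atoms at the changed position? The optimised structures have 2.30 Å for C7-C5 and 2.46 Å for N1-C6 at the transition state of the methyl member, against 2.28 Å for C7-C5 and 2.36 Å for N1-C6 at the transition state of the acetoxy member. The two members are about the same in the C7-C5 distance, the mean share of their change in bond order that the two forming bonds have made and the synchronicity, all at the transition state. The other forming bond is N1-C6, at the methylene end, one atom away from the group that was changed. N1-C6 at the transition state of the acetoxy member, 2.36 Å, is shorter than that bond at the transition state of the methyl member, 2.46 Å. As for the place of the saddle point on the path, the transition state is early in both members.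

The step ends in the ring product. There, the reaction energy in electronic energy between the separate, relaxed molecules of the two sides at ωB97M-V/def2-TZVP//B3LYP-D3(BJ)/def2-SVP in the gas phase for the methyl member, -68.3 kcal/mol, and that for the acetoxy member, -68.2 kcal/mol, are about the same. The barrier in electronic energy above the separated molecules at B3LYP-D3(BJ)/def2-SVP in the gas phase for the acetoxy member, 1.7 kcal/mol, is lower than that for the methyl member, 3.4 kcal/mol.

And the N1-C6 distance at the transition state, set beside the barrier?

In this pair the lower barrier in electronic energy above the separated molecules at ωB97M-V/def2-TZVP//B3LYP-D3(BJ)/def2-SVP in the gas phase goes with the shorter N1-C6 distance at the transition state.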